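`C[N:9]([CH:6]=O)[C:7](O)=[O:5]`

Two bonds are at stake, C6-O5 to be made and N9-C6 to be broken, in `C[N:9]([CH:6]=O)[C:7](O)=[O:5]>>C/[N:9]=[C:7](\O)[O:5][CH:6]=O`. A carbon-oxygen bond forms, a carbon-nitrogen bond breaks, a carbon-nitrogen single bond becomes a double bond and a carbon-oxygen double bond becomes a single bond: this step and the other members of its class, steps that start from one molecule, taken from two public data sets and computed anew, share this pattern of bonds. In the steps of one class the same bonds change and the same ones share an atom; the members have at most 10 non-hydrogen atoms.

Reactant and product are isomers. The reactant is a carbamic acid whose nitrogen, N9, carries three carbon substituents and no hydrogen: a methyl group, the formyl carbon C6 and the acid carbon C7. C6 bears a hydrogen and a carbonyl oxygen. C7 bears a hydroxyl group and the carbonyl oxygen O5, and O5 has C7 as its one neighbour. The four reacting atoms lie in an open chain running from C6 through N9 and C7 to O5. C6-O5 forms between the two ends of that chain, and N9-C6 breaks. N9-C7 rises to a double bond, and C7-O5 drops to a single bond. At the saddle point C6, N9, C7 and O5 form a ring of four atoms. The product is an open-chain ester of formic acid: O5 now links C7 to the formyl group, and N9 bears the methyl group and its double bond to C7, which also carries the hydroxyl group.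

The two barriers are taken from the minimum at the reactant end of the path; one level serves throughout, B3LYP-D3(BJ)/def2-SVP in the gas phase, for geometries and harmonic frequencies too; in this class one molecule passes through the saddle point. The energy that vibrations keep at absolute zero, the zero-point energy, differs between starting point and saddle point: that difference is added to the electronic barrier. For this step the calculation gives 41.2 kcal/mol in electronic energy and 39.5 kcal/mol with zero-point energy: its correction is -1.7 kcal/mol. 111 of this class's steps give a median correction of -2.5 kcal/mol; their middle four fifths span -2.8 kcal/mol to -1.6 kcal/mol; the step told here lies inside that range. On a further step of the class take 2.5 kcal/mol off the electronic barrier and keep a margin of 0.9 kcal/mol: that held in at least four of five counted steps. Here: 38.7 kcal/mol with the median correction, 39.5 kcal/mol by the calculation: 0.8 kcal/mol apart, inside the margin.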